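`[N-:1]=[N+:9]=[O:5].C[C:4](C)=[CH:6]OC(F)(F)F`

We begin with the ring of five atoms in which the bonds change: O5, N9 and N1 from the three-atom molecule, C6 and C4 from the alkene. Here is the reaction as drawn, with those atoms labelled: `[N-:1]=[N+:9]=[O:5].C[C:4](C)=[CH:6]OC(F)(F)F>>C[C:4]1(C)[O:5][N:9]=[N:1][C@@H:6]1OC(F)(F)F`. The step drawn here, read from left to right, is a 1,3-dipolar cycloaddition of nitrous oxide to an alkene.

We take the board in order: what is joined to what, then what the calculation finds along the way. On the left, N1 carries the formal negative charge, N9 the formal positive charge, and O5, doubly bonded to N9, stands at the other end. N9 is the central atom, joined to both. In the alkene, C4 and C6 are joined by a double bond. C4 bears two methyl groups, and C6 bears one hydrogen and an oxygen that carries the trifluoromethyl group. On the right, these same five atoms are closed into a ring, with O5 joined to C4 and N1 joined to C6, and the formal charges on N1 and N9 are gone. Two bonds form, then: O5-C4 and N1-C6. In the drawing, C4-C6 drops to a single bond, and O5-N9 drops to a single bond. C4 keeps its two methyl groups, and C6 keeps its oxygen substituent.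

Two conventions go on the board. The setting, unless another is named: electronic energy, B3LYP-D3(BJ)/def2-SVP, the gas phase, with a barrier measured from the complex of the two partners. By bond order is meant the Wiberg bond order in the IAO basis. Along the path the bonds change in one stage.

We start at the reactant end of the path and keep our eyes on O5-C4 and N1-C6. Once 5% of the stretch of the path in which the bonds change lies behind, the electronic energy at B3LYP-D3(BJ)/def2-SVP in the gas phase has come to 19.0 kcal/mol above the complex of the two partners; O5-C4 measures 2.43 Å (bond order 0.05), N1-C6 measures 2.38 Å (0.07).

Now the saddle point. Where does the transition state lie? 42% of the stretch of the path in which the bonds change lies before the transition state. How far have the bond changes come there? Judged by how far the bond changes have come at the transition state, 39% on average (under 40% early, over 60% late), the transition state is early; the per cent of the stretch says where it lies on the way, which is another measure. How high does it stand? The calculation gives a 30.5 kcal/mol barrier in electronic energy above the complex of the two partners at B3LYP-D3(BJ)/def2-SVP in the gas phase. Beside that figure we set a 34.2 kcal/mol barrier in electronic energy above the complex of the two partners at ωB97M-V/def2-TZVP//B3LYP-D3(BJ)/def2-SVP in the gas phase.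

On the product side of the saddle point we look again at O5-C4 and N1-C6. Once 49% of the stretch of the path in which the bonds change lies behind, the electronic energy at B3LYP-D3(BJ)/def2-SVP in the gas phase has come to 29.8 kcal/mol above the complex of the two partners; O5-C4 measures 2.06 Å (bond order 0.37), N1-C6 measures 1.93 Å (0.53). The point at 49% of that stretch is not the path's end: its energy stands 32.4 kcal/mol above the minimum at the product end of the path. The step as drawn carries a -2.6 kcal/mol reaction energy in electronic energy between the minima at the two ends of the path at B3LYP-D3(BJ)/def2-SVP in the gas phase.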